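Two bonds have to be made in `C=C/C=C/[c:2]1o[cH:9][cH:6][cH:1]1.NC(=O)[CH:5]=[CH2:4]>>C=C/C=C/[C@@:2]12O[C@@H:9]([CH:6]=[CH:1]1)[C@@H:5](C(N)=O)[CH2:4]2`: C2-C4 and C9-C5. Nothing has to break outright. I read the rest off the drawing. C2-C1 drops to a single bond. C6-C9 drops to a single bond. C4-C5 drops to a single bond. C1-C6 rises to a double bond. The ring oxygen ends up as a bridge between C2 and C9. The carbamoyl group stays on C5, and the four-carbon chain stays on C2.

The step drawn here, read from left to right, is a Diels-Alder reaction.

I fix the structures now. The saddle point and the minima on both sides were optimised at B3LYP-D3(BJ)/def2-SVP. Every other level I take up is a single point on those structures. At the saddle point the reacting atoms form a ring of six atoms. I note its shape: endo, with carbamoyl as the reference group, and with that group's carbonyl s-cis to the reacting C4-C5 double bond.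

Two questions are open. How high is the barrier at each level? What reaction energy goes with it?

I begin with the geometry's own level. What follows is electronic energy at B3LYP-D3(BJ)/def2-SVP in the gas phase, with each barrier counted from the separated molecules, wherever nothing else is named. For this step the calculation gives a barrier that comes to 18.7 kcal/mol above the separated molecules, in electronic energy at B3LYP-D3(BJ)/def2-SVP in the gas phase. The step as a whole comes with a reaction energy of -3.1 kcal/mol between the separate, relaxed molecules of the two sides, in electronic energy at B3LYP-D3(BJ)/def2-SVP in the gas phase.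

Now I go through the other levels, one functional after another, and one basis set after another. I start with ωB97X-D/def2-SVP. Here I write down a barrier that comes to 18.7 kcal/mol above the separated molecules, in electronic energy at ωB97X-D/def2-SVP//B3LYP-D3(BJ)/def2-SVP in the gas phase. Beside it goes a reaction energy of -10.7 kcal/mol between the separate, relaxed molecules of the two sides, in electronic energy at ωB97X-D/def2-SVP//B3LYP-D3(BJ)/def2-SVP in the gas phase. How large is the shift? Set against B3LYP-D3(BJ)/def2-SVP, ωB97X-D/def2-SVP//B3LYP-D3(BJ)/def2-SVP moves the barrier, counted from the separated molecules, by 0.0 kcal/mol: the two values count as about the same; both barriers are in electronic energy in the gas phase.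

Same functional, other basis set: ωB97X-D/def2-TZVP. This time I note a barrier that comes to 22.3 kcal/mol above the separated molecules, in electronic energy at ωB97X-D/def2-TZVP//B3LYP-D3(BJ)/def2-SVP in the gas phase. The two sides now stand at a reaction energy of -6.6 kcal/mol between the separate, relaxed molecules of the two sides, in electronic energy at ωB97X-D/def2-TZVP//B3LYP-D3(BJ)/def2-SVP in the gas phase. And the shift? Set against B3LYP-D3(BJ)/def2-SVP, ωB97X-D/def2-TZVP//B3LYP-D3(BJ)/def2-SVP raises the barrier, counted from the separated molecules, by 3.6 kcal/mol; both barriers are in electronic energy in the gas phase.

I change the functional and stay with that basis set. I take PBE0-D3(BJ)/def2-TZVP. The saddle point now comes with a barrier that comes to 16.9 kcal/mol above the separated molecules, in electronic energy at PBE0-D3(BJ)/def2-TZVP//B3LYP-D3(BJ)/def2-SVP in the gas phase. The whole step carries a reaction energy of -8.9 kcal/mol between the separate, relaxed molecules of the two sides, in electronic energy at PBE0-D3(BJ)/def2-TZVP//B3LYP-D3(BJ)/def2-SVP in the gas phase. I check the shift. Set against B3LYP-D3(BJ)/def2-SVP, PBE0-D3(BJ)/def2-TZVP//B3LYP-D3(BJ)/def2-SVP lowers the barrier, counted from the separated molecules, by 1.8 kcal/mol; both barriers are in electronic energy in the gas phase.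

One level remains, ωB97M-V/def2-TZVP. On the same structures I get a barrier that comes to 19.4 kcal/mol above the separated molecules, in electronic energy at ωB97M-V/def2-TZVP//B3LYP-D3(BJ)/def2-SVP in the gas phase. With it I record a reaction energy of -10.1 kcal/mol between the separate, relaxed molecules of the two sides, in electronic energy at ωB97M-V/def2-TZVP//B3LYP-D3(BJ)/def2-SVP in the gas phase. The shift closes my list. Set against B3LYP-D3(BJ)/def2-SVP, ωB97M-V/def2-TZVP//B3LYP-D3(BJ)/def2-SVP moves the barrier, counted from the separated molecules, by 0.7 kcal/mol: the two values count as about the same; both barriers are in electronic energy in the gas phase.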